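How high is the barrier for the step `CCOC(=O)/[C:3]([CH3:7])=[CH:6]/[C:5](C)=[O:2]>>CCOC(=O)[C:3](=[CH2:7])/[CH:6]=[C:5](/C)[OH:2]`, and what does its transition state look like?

The forecaster thought that everything would hang on one atom: H7 would have to leave the methyl carbon C7 and reach the carbonyl oxygen O2 across the conjugated chain.

Let us check that against the drawing, slowly, atom by atom. On the left side, C7 is a methyl carbon attached to C3. C3 also bears the ester group and is double-bonded to C6. C6 is joined to C5, which bears a second methyl group and is double-bonded to O2. On the right side, C7 has become a methylene end, double-bonded to C3. C6 is now double-bonded to C5, and O2 carries the former H7 as a hydroxyl group. So H7-C7 breaks and H7-O2 forms, while C7-C3 and C6-C5 rise to double bonds, and C3-C6 and C5-O2 drop to single bonds.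

As drawn, from left to right, this step is a [1,5] sigmatropic shift of hydrogen from a methyl group, cis to the carbonyl group, to the oxygen of an enone or enal, giving a dienol.

Now follow the reasoning of somebody who had only these structures to look at. The forecaster mistook the C7 methyl group, which is in fact allylic, for an unactivated one, and judged that a strong H7-C7 bond would set the height of the barrier. It argued that this bond would have to stretch considerably before O2 had formed much of a bond to H7. The forecaster reasoned that the step would be uphill, since a carbonyl group should be worth more than an enol even with the added conjugation. It concluded that an uphill step would push the transition state toward the product side. That line of thought would give a late transition state, with H7-C7 stretched a good deal and H7-O2 already fairly short.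

With those expectations laid out, we can turn to the calculation and take one question at a time. Here the level is B3LYP-D3(BJ)/def2-TZVP//B3LYP-D3(BJ)/def2-SVP in the gas phase, energies are told in electronic energy and a barrier is measured from the minimum at the reactant end of the path, save where something else is named. The energy of the climb is the natural place to begin. For the step as drawn, the calculation gives a barrier of 29.7 kcal/mol in electronic energy above the minimum at the reactant end of the path at B3LYP-D3(BJ)/def2-TZVP//B3LYP-D3(BJ)/def2-SVP in the gas phase. The blind forecast of 38.0 kcal/mol for the barrier in electronic energy above the minimum at the reactant end of the path at B3LYP-D3(BJ)/def2-TZVP//B3LYP-D3(BJ)/def2-SVP in the gas phase turned out 8.3 kcal/mol too high.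

The other end of the step comes next, with a reaction energy that comes to 9.9 kcal/mol in electronic energy between the minima at the two ends of the path at B3LYP-D3(BJ)/def2-TZVP//B3LYP-D3(BJ)/def2-SVP in the gas phase.

Now to the geometry of the moving hydrogen, beginning on the carbon side. The optimised structures have H7-C7 at 1.09 Å at the reactant end of the path and H7-C7 at 1.39 Å at the transition state. The forecast of 1.42 Å for H7-C7 turned out 0.03 Å too long, which counts as a hit.

On the oxygen side, the path ends with H7-O2 at 0.97 Å at the product end of the path, and its transition state has H7-O2 at 1.25 Å at the transition state. The forecast of 1.25 Å for H7-O2 turned out exactly right, which counts as a hit.

Lengths are one measure, and the electrons give us another. Bond orders are Wiberg bond orders in the IAO basis and charges are IAO charges, at B3LYP-D3(BJ)/def2-SVP. Take the moving hydrogen again: the path begins with H7 with a charge of 0.17 e at the reactant end of the path, and the transition state has H7 with a charge of 0.27 e at the transition state. Its destination, the oxygen, starts as O2 with a charge of -0.40 e at the reactant end of the path and stands as O2 with a charge of -0.42 e at the transition state.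

Then look along the chain, where the double bonds of the drawing trade places. The transition state has a bond order of 1.35 for C7-C3 and a bond order of 1.34 for C6-C5. The two bonds on the opposite side of that exchange appear in the same structure, with a bond order of 1.40 for C3-C6 and a bond order of 1.42 for C5-O2.

The motion across the barrier is the next thing to inspect. The transition state carries a single imaginary frequency of 1806i cm-1. Of the stretching of the two forming and breaking bonds in the imaginary mode, H7-O2 makes up 54%, and of the stretching of the two forming and breaking bonds in the imaginary mode, H7-C7 makes up 46%. Along the path the bonds change in one stage.

Last comes the position of the transition state on the path, and for that we need the two bonds to H7. The calculation has a bond order of 0.43 for H7-C7 at the transition state and a bond order of 0.42 for H7-O2. H7-C7 has covered 55% of the way to its product bond order, and H7-O2 has covered 50% of the way to its product bond order. The two forming and breaking bonds have made 52% of their change in bond order on average, and the same structure has a synchronicity of 0.95 at the transition state. The blind forecast that the transition state would be late does not hold: the transition state is central.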